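On seeing the two structures, the forecaster thought of a three-atom unit closing onto a two-atom unit. The drawn reaction is `[CH2:6]=[O+:1][O-:7].CC[C:9](C=O)=[CH2:2]>>CC[C@:9]1(C=O)[CH2:6][O:1][O:7][CH2:2]1`. In it partner A is `[CH2:6]=[O+:1][O-:7]`, which bears O1, C6 and O7, and partner B is `[CH2:2]=[C:9](C=O)CC`, which bears C2 and C9. The product `CC[C:9]1(C=O)[CH2:6][O:1][O:7][CH2:2]1` holds a five-membered ring with two neighbouring oxygen atoms, and its ethyl and formyl groups both stand on C9. Two bonds form, C6-C9 and O7-C2.

The forecaster reasoned that the terminal oxygen O7 is the nucleophilic end of its molecule. It reasoned that the formyl group on C9 draws electron density out of the double bond, so that C2 would be the electrophilic site. The oxygen-carbon contact was therefore expected to be the shorter of the two at the transition state, and the carbon-carbon contact was expected to stay long. The forecaster argued that the substituents on C9 would keep the carbon-carbon contact stretched as well. For the barrier, the forecaster assumed a high-lying three-atom partner and a strongly downhill ring closure. It thought that the cost of organising two molecules would have to be added to that. From a low barrier and a strongly downhill step the forecaster inferred that the transition state should look like the reactants.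

The geometry of the saddle point, which has the exo shape with the formyl group s-trans to the reacting C9-C2 double bond, comes first. The optimised structure has C6-C9 measuring 2.55 Å at the transition state, against C6-C9 measuring 1.56 Å at the product end of the path. For this carbon-carbon distance, the blind forecast of 2.45 Å for C6-C9 at the transition state came out 0.10 Å too short, which counts as a hit. The other contact appears with O7-C2 measuring 2.32 Å, and the ring ends with O7-C2 measuring 1.41 Å at the product end of the path. The blind forecast of 2.10 Å for O7-C2 at the transition state came out 0.22 Å too short.

How far the electrons have moved at this geometry is a separate question, and it needs a definition: by bond order is meant the Wiberg bond order in the IAO basis, by charge the IAO charge, at B3LYP-D3(BJ)/def2-SVP. The two new contacts carry a bond order of 0.16 for C6-C9 at the transition state and a bond order of 0.21 for O7-C2. The two other bonds that change carry a bond order of 1.46 for C6-O1 and a bond order of 1.62 for C9-C2. Set against the whole change, C6-C9 stands at 12% of its change in bond order, and O7-C2 stands at 15% of its change in bond order. In the calculation's terms, at the transition state, O7-C2 and C6-C9 are about equally far along. Over both contacts, the two forming bonds have made 14% of their change in bond order on average at the transition state. As to the place of the saddle point along the path, the blind forecast that the transition state would be early holds: this is an early transition state.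

The energies remain, and their convention is stated once: unless something else is named, an energy here is a free energy (low modes after Grimme, 1 M) at ωB97M-V/def2-TZVP on geometries from B3LYP-D3(BJ)/def2-SVP in the gas phase, and a barrier is counted from the complex of the two partners. The closure of the ring comes with a reaction energy in free energy (low modes after Grimme, 1 M) between the minima at the two ends of the path at ωB97M-V/def2-TZVP//B3LYP-D3(BJ)/def2-SVP in the gas phase that comes to -54.4 kcal/mol. Two other functionals on the same structures mark out what the choice of method does here: one finds a 1.9 kcal/mol barrier in free energy (low modes after Grimme, 1 M) above the complex of the two partners at B3LYP-D3(BJ)/def2-SVP in the gas phase. Another yields a 4.0 kcal/mol barrier in free energy (low modes after Grimme, 1 M) above the complex of the two partners at M06-2X/def2-TZVP//B3LYP-D3(BJ)/def2-SVP in the gas phase. The reference calculation arrives at a 3.1 kcal/mol barrier in free energy (low modes after Grimme, 1 M) above the complex of the two partners at ωB97M-V/def2-TZVP//B3LYP-D3(BJ)/def2-SVP in the gas phase. On this height, the blind forecast of 10.0 kcal/mol for the barrier in free energy (low modes after Grimme, 1 M) above the complex of the two partners at ωB97M-V/def2-TZVP//B3LYP-D3(BJ)/def2-SVP in the gas phase came out 6.9 kcal/mol too high.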